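Begin with me at the reactant end of the path, before any bond has started to change. Here is the reaction as drawn, with labels on the reacting atoms: `C1CC[C:8]([N-:2][N+:10]#[C:5]C2CC2)=[C:1]([CH3:7])C1>>C1CC/[C:8](=[N:2]/[N:10]=[CH:5]/C2CC2)[C:1](=[CH2:7])C1`. As drawn, from left to right, this step is a [1,6] shift of hydrogen from a methyl group, cis to the dipole on the far carbon of the vinyl group, to the nitrile carbon of an N-vinyl nitrile imine, giving an azine. This shift is one of two rival steps of this nitrile imine, and this calculation does not show it to beat the other, ring closure to a 4H-pyrazole.

Now read the left-hand structure with me, atom by atom. You have a six-membered carbon ring holding one double bond, the one between C8 and C1. C1 carries the methyl carbon C7, and H7 is one of the hydrogens on C7. C8 carries N2, which bears the formal negative charge. N2 is joined to N10, which bears the formal positive charge, and N10 is triply bonded to C5. C5 carries a cyclopropyl group, a three-membered ring that stands unchanged in the right-hand structure.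

Turn to the right-hand structure. The former H7 now stands on C5, and C7 is a methylene end on C1. So H7-C7 breaks and H7-C5 forms. Count the chain that H7 has to span: C7, C1, C8, N2, N10, C5. Along that chain, C7-C1 rises to a double bond, C8-N2 rises to a double bond and C1-C8 drops to a single bond. N10, triply bonded to C5 on the left, is doubly bonded to C5 on the right.

Before we walk the path, you need two conventions. For the energies, unless something else is named, barriers are counted from the minimum at the reactant end of the path and given in electronic energy, in the gas phase, at B3LYP-D3(BJ)/def2-SVP. For the bonds, by bond order is meant the Wiberg bond order in the IAO basis, by charge the IAO charge.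

Keep your eye on H7 and its two bonds, H7-C7 and H7-C5. 26% into the stretch of the path in which the bonds change, the electronic energy at B3LYP-D3(BJ)/def2-SVP in the gas phase stands at 14.1 kcal/mol above the minimum at the reactant end of the path; H7-C5 is 1.72 Å long (bond order 0.12), H7-C7 is 1.13 Å long (0.82).

Where does the transition state lie? 49% of the stretch of the path in which the bonds change lies before the transition state.

How high is the saddle point? The climb comes out as a barrier of 20.6 kcal/mol at B3LYP-D3(BJ)/def2-SVP in the gas phase, in electronic energy, above the minimum at the reactant end of the path. Right beside it stands a barrier of 23.6 kcal/mol at ωB97M-V/def2-TZVP//B3LYP-D3(BJ)/def2-SVP in the gas phase, in electronic energy, above the minimum at the reactant end of the path.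

Is that early, central or late? Early or late is judged here by the bond orders: on average the two forming and breaking bonds have come 49% of their way at the transition state (early under 40%, late over 60%), which makes it central; the place on the way, in per cent of the stretch, is a second measure.

Cross the saddle point and read H7-C5 and H7-C7 again. 97% into the stretch of the path in which the bonds change, the electronic energy at B3LYP-D3(BJ)/def2-SVP in the gas phase stands at 7.7 kcal/mol above the minimum at the reactant end of the path; H7-C5 is 1.10 Å long (bond order 0.87), H7-C7 is 2.03 Å long (0.04). At 97% of that stretch the path is not yet at its end: the energy there lies 25.5 kcal/mol above the minimum at the product end of the path. The step comes with a -17.8 kcal/mol reaction energy at B3LYP-D3(BJ)/def2-SVP in the gas phase, in electronic energy, between the minima at the two ends of the path.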